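In the reaction `C[NH:7][CH3:9].[H]/[N:8]=[CH:2]\C(C)(C)C>>CC(C)(C)[CH:2]([NH:8][CH3:9])[NH:7]C`, two methyl groups and one hydrogen sit on nitrogen N7 of dimethylamine, while a tert-butyl group and one hydrogen sit on carbon C2 of the imine. The imine nitrogen N8 bears one hydrogen and is joined to C2 by a double bond. C9 is the carbon of one of the two methyl groups on N7; the other methyl group carries no label. Neither molecule has a formal charge. This step joins the amine to the imine and carries a methyl group from one nitrogen to the other. By its class are meant the steps of two public data sets, computed anew, that share its pattern of bonds formed, broken and changed in order between the same elements. Two bonds form in the step. C2-N7 is the new bond from the amine nitrogen to the imine carbon, and N8-C9 is the new bond from the imine nitrogen to the methyl carbon. C9-N7 breaks, which detaches that methyl group from the amine nitrogen, and C2-N8 drops to a single bond. At the saddle point the reacting atoms form a ring of four atoms: C2, N7, C9 and N8. The tert-butyl group, the hydrogen on C2, the unlabelled methyl group and the hydrogens on both nitrogens appear in no bond change. In the product, C2 bears two nitrogens beside its tert-butyl group and its hydrogen, and N7 and N8 each carry one methyl group and one hydrogen. On geometries from B3LYP-D3(BJ)/def2-SVP throughout: electronic energies in the gas phase, with barriers from the separated molecules. From M06-2X/def2-TZVP to ωB97M-V/def2-TZVP this step's barrier goes from 80.1 kcal/mol to 79.0 kcal/mol: by -1.1 kcal/mol. Its class, 106 steps computed alike, has a median of -0.8 kcal/mol for that change, with eight of ten from -1.7 kcal/mol to 0.0 kcal/mol: this step lies inside that span. What to allow for on a next step of this class computed alike: 0.9 kcal/mol around the barrier at M06-2X/def2-TZVP with the class's median added, as in eight of ten or more of these steps. For this step too the sum came within the allowance: 79.3 kcal/mol, 0.3 kcal/mol from its barrier at ωB97M-V/def2-TZVP; with nothing added the two barriers lie 1.1 kcal/mol apart; this step is one of the 106 steps counted.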